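Question: for the ring closure `COc1ccc([C:1]#[N+:5][CH2-:7])cc1.FC(F)(F)[C:9]#[CH:3]>>COc1ccc([C:1]2=[N:5][CH2:7][CH:3]=[C:9]2C(F)(F)F)cc1`, what is meant by "the barrier", and how does the quoted value depend on the kind of energy and on the level of theory?

Answer. The bonds come first. C1-C9 forms and C7-C3 forms, and these two new bonds join `[CH2-:7][N+:5]#[C:1]c1ccc(OC)cc1` to `[CH:3]#[C:9]C(F)(F)F`. C1, N5 and C7 come from one molecule, C9 and C3 from the other, so the product `COc1ccc([C:1]2=[N:5][CH2:7][CH:3]=[C:9]2C(F)(F)F)cc1` holds a ring of five atoms. C1 carries the methoxyphenyl group and C9 the trifluoromethyl group, so the two groups end up on neighbouring ring atoms. As drawn, the formal charges on N5 and C7 are gone in the product.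

There is one saddle point between the reactants and this ring. How high does it lie? Which kind of energy is meant, and by which method? A convention is needed at this point: what follows is electronic energy at ωB97M-V/def2-TZVP on geometries from B3LYP-D3(BJ)/def2-SVP in the gas phase wherever nothing else is named, with each barrier counted from the separated molecules.

Under that convention the saddle point stands at a barrier of 1.0 kcal/mol in electronic energy above the separated molecules at ωB97M-V/def2-TZVP//B3LYP-D3(BJ)/def2-SVP in the gas phase. This is the bare value, and the other kinds of energy are built on it one at a time.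

With the vibrational ground state included, the computed value is a barrier of 1.8 kcal/mol in electronic energy with zero-point energy above the separated molecules at ωB97M-V/def2-TZVP//B3LYP-D3(BJ)/def2-SVP in the gas phase. The thermal step comes next and yields a barrier of 1.6 kcal/mol in enthalpy above the separated molecules at ωB97M-V/def2-TZVP//B3LYP-D3(BJ)/def2-SVP in the gas phase. As for the size of that step, going from electronic energy to enthalpy at B3LYP-D3(BJ)/def2-SVP in the gas phase moves the barrier, counted from the separated molecules, by 0.6 kcal/mol, which counts as about the same.

What happens on passing to free energy? Here going from electronic energy to free energy (harmonic, 1 atm) at B3LYP-D3(BJ)/def2-SVP in the gas phase raises the barrier, counted from the separated molecules, by 11.9 kcal/mol. The result of this step is a barrier of 12.9 kcal/mol in free energy (harmonic, 1 atm) above the separated molecules at ωB97M-V/def2-TZVP//B3LYP-D3(BJ)/def2-SVP in the gas phase. A different handling of the softest vibrations leads to a barrier of 14.4 kcal/mol in free energy (low modes after Grimme, 1 atm) above the separated molecules at ωB97M-V/def2-TZVP//B3LYP-D3(BJ)/def2-SVP in the gas phase.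

The standard state of a free energy for dissolved species is a fixed reference concentration of one mole per litre for every solute, in place of the reference pressure used for a gas. After this change of reference the harmonic treatment arrives at a barrier of 11.0 kcal/mol in free energy (harmonic, 1 M) above the separated molecules at ωB97M-V/def2-TZVP//B3LYP-D3(BJ)/def2-SVP in the gas phase. The other treatment of the low modes then has a barrier of 12.5 kcal/mol in free energy (low modes after Grimme, 1 M) above the separated molecules at ωB97M-V/def2-TZVP//B3LYP-D3(BJ)/def2-SVP in the gas phase.

The second variable is the method, with all geometries left untouched. Side by side, with the saddle point and the minima on both sides kept as optimised at B3LYP-D3(BJ)/def2-SVP, the barrier in electronic energy above the separated molecules in the gas phase comes to -2.7 kcal/mol at B3LYP-D3(BJ)/def2-SVP, 0.2 kcal/mol at B3LYP-D3(BJ)/def2-TZVP, -0.3 kcal/mol at M06-2X/6-311+G(d,p), -0.8 kcal/mol at PBE0-D3(BJ)/def2-TZVP and 1.0 kcal/mol at ωB97M-V/def2-TZVP. Each method can also be referred to the one that produced the geometries. For the bigger basis set alone, set against B3LYP-D3(BJ)/def2-SVP, B3LYP-D3(BJ)/def2-TZVP//B3LYP-D3(BJ)/def2-SVP raises the barrier, counted from the separated molecules, by 2.8 kcal/mol, both in electronic energy in the gas phase. For another functional, set against B3LYP-D3(BJ)/def2-SVP, M06-2X/6-311+G(d,p)//B3LYP-D3(BJ)/def2-SVP raises the barrier, counted from the separated molecules, by 2.4 kcal/mol, both in electronic energy in the gas phase. Finally, set against B3LYP-D3(BJ)/def2-SVP, PBE0-D3(BJ)/def2-TZVP//B3LYP-D3(BJ)/def2-SVP raises the barrier, counted from the separated molecules, by 1.8 kcal/mol, both in electronic energy in the gas phase.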